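What happens to the bonds in the step `C[O:6][CH2:8][C@H:5](N)[C:2]#N>>N[CH:5]=[CH2:8].C[O:6][C:2]#N`, and how far apart do two kinds of calculation place its barrier? The reactant `C[O:6][CH2:8][C@H:5](N)[C:2]#N` is a neutral open-chain nitrile: C5 is a stereocentre bearing an amino group, a hydrogen and the cyano carbon C2, and the neighbouring C8 is a methylene carbon bearing the oxygen O6 of a methoxy group. The class of this step gathers steps that start from one molecule, drawn from two public data sets and recomputed alike, in each of which, as here, a carbon-oxygen bond forms, a carbon-carbon bond breaks, a carbon-oxygen bond breaks and a carbon-carbon single bond becomes a double bond. Of a structure only the changing bonds, and which of them have an atom in common, decide on membership; 10 non-hydrogen atoms is the largest member's size. One molecule gives two. On C5 the cyano carbon is the departing group: C5-C2 breaks. On C8 the methoxy oxygen departs: C8-O6 breaks. The two departing atoms end up joined: O6-C2 forms, and the cyano carbon now bears the methoxy oxygen in place of C5, which gives methyl cyanate `C[O:6][C:2]#N`. At the saddle point O6, C2, C5 and C8 form a ring of four atoms. C5 and C8 have each parted with a substituent, and C5-C8 rises to a double bond, which gives aminoethene `[CH2:8]=[CH:5]N`: C5 now bears the amino group and a hydrogen, C8 two hydrogens. Geometries from B3LYP-D3(BJ)/def2-SVP; on them electronic energies in the gas phase, barriers from the minimum at the reactant end of the path. This step's barrier is 84.1 kcal/mol at M06-2X/def2-TZVP and 81.8 kcal/mol at ωB97M-V/def2-TZVP: it moves by -2.3 kcal/mol. The class's own record, 343 steps computed alike: a median move of -2.2 kcal/mol, eight of ten from -3.1 kcal/mol to -0.5 kcal/mol: this step lies inside that span. Add the class's median to a barrier at M06-2X/def2-TZVP: in eight of ten or more of these steps the sum lay within 1.7 kcal/mol of the barrier at ωB97M-V/def2-TZVP; on a next step of the class allow for as much. Two distances for this step: 2.3 kcal/mol between its barriers at M06-2X/def2-TZVP and at ωB97M-V/def2-TZVP as they stand, 0.1 kcal/mol once the median is added (81.9 kcal/mol): the latter is within the allowance. This step is one of the 343 steps counted.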